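`C[C:5](C)=[S+:2][O-:3].C[Si](C)(C)[C:7]#[CH:9]`

Which bonds have to be made and broken among C5, S2, O3, C7 and C9 in `C[C:5](C)=[S+:2][O-:3].C[Si](C)(C)[C:7]#[CH:9]>>C[Si](C)(C)[C:7]1=[CH:9][O:3][S:2][C:5]1(C)C`?

As drawn, from left to right, this step is a 1,3-dipolar cycloaddition of a sulfine (a thiocarbonyl oxide) to an alkyne.

What are the molecules on the left? The sulfine `C[C:5](C)=[S+:2][O-:3]` has the chain C5, S2, O3. C5 is double-bonded to S2 and carries two methyl groups. S2 bears a formal positive charge, and O3, singly bonded to S2, bears a formal negative charge. The alkyne `[CH:9]#[C:7][Si](C)(C)C` has a triple bond between C7 and C9. C7 carries a trimethylsilyl group, and C9 carries a hydrogen.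

What stands on the right? The product `C[C:5]1(C)[S:2][O:3][CH:9]=[C:7]1[Si](C)(C)C` is a single molecule with a five-membered ring of C5, S2, O3, C9 and C7, and it has no formal charges.

Which bonds are new, and which are gone? C5-C7 forms, and O3-C9 forms. C5-S2 drops to a single bond, and C7-C9 drops to a double bond. No pair of atoms bonded on the left is parted on the right.

Which end of the alkyne goes to which end of the sulfine? The silyl-bearing C7 joins C5, the carbon with the two methyl groups, and the hydrogen-bearing C9 joins O3.

The two levels differ in how the energy is computed, not in the structures: the geometries are those of B3LYP-D3(BJ)/def2-SVP; all energies are electronic energies in the gas phase; a reaction energy is the difference between the separate, relaxed molecules of the two sides. At B3LYP-D3(BJ)/def2-SVP this step's reaction energy is -54.8 kcal/mol; at ωB97M-V/def2-TZVP it is -42.3 kcal/mol, a shift of +12.5 kcal/mol. Over 679 counted steps of this class, the shift has a median of +11.6 kcal/mol, eight of ten from +9.0 kcal/mol to +13.7 kcal/mol; this step is among those counted and lies inside that span. For a further step in this class, add 11.6 kcal/mol to the value at B3LYP-D3(BJ)/def2-SVP, and the result estimates that step's reaction energy at ωB97M-V/def2-TZVP; 2.6 kcal/mol is the margin, as far as that span reaches from the median; that margin is on the change of level alone. This step by the rule: -54.8 kcal/mol plus 11.6 kcal/mol comes to -43.2 kcal/mol; at ωB97M-V/def2-TZVP the calculation gives -42.3 kcal/mol; the difference, 0.9 kcal/mol, is inside the margin.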